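Student: What does it take for the radical in this molecule to close a ring?

Tutor: How close must the two reacting carbons come at the saddle point, and what does the closure cost? Begin with the structures as drawn: `C1CN(CCN1C)Cc1ccc(C(=O)N(c2[c:9]c(CCc3cc4cc(C(C)=O)[nH]c4nc3)c(C)cc2)C[CH:1]=[CH2:7])cc1>>C1N(C)CCN(C1)Cc1ccc(cc1)C(=O)N1C[CH:1][CH2:7][c:9]2c1ccc(C)c2CCc1cnc2c(c1)cc([nH]2)C(=O)C`. As drawn, the step is an attack of an aryl radical on an allyl group that closes a six-membered ring.

Read the left side with care. C9 is the benzene ring carbon that carries the unpaired electron. One of its neighbours in that ring bears the amide nitrogen, and the other bears the two-carbon chain to the distant ring system. The same nitrogen carries the allyl group: a methylene, then C1, then the terminal C7, with C1 and C7 joined by the double bond. Now the right side. C7-C9 forms, C7-C1 drops to a single bond, and C1 carries the unpaired electron. As drawn, one bond forms and none breaks.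

Two questions about geometry stand open. How far apart are C7 and C9 at the transition state? And what happens to the double bond between C1 and C7? For the new bond, the structures show C7-C9 at 2.31 Å in the transition state, set beside C7-C9 at 1.51 Å at the end of the path. For the double bond, the calculation gives C7-C1 measuring 1.32 Å at the start of the path, a C7-C1 distance of 1.35 Å at the saddle and a C7-C1 distance of 1.49 Å at the path's end.

That leaves the energy. What does the closure cost, and where does the step finish? The zero is the minimum at the start of the path, with gas-phase electronic energy. The source of both energies and geometries is a neural network potential, OrbMol v2. The climb comes out as a 5.8 kcal/mol barrier. Closing the ring comes with a -39.1 kcal/mol reaction energy from the first minimum to the last. The path was followed from a single initial conformer. The potential approximates ωB97M-V in def2-TZVPD.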